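Take the step as drawn: `C[C:3]([CH:9]=[CH2:4])=[CH2:8].O=C[C:1](F)=[CH2:6]>>C[C:3]1=[CH:9][CH2:4][CH2:6][C@:1](F)(C=O)[CH2:8]1`. A methyl group sits on C3, and C3 is joined to C8 and to C9. C4 and C8 are the plain methylene ends of the diene. On the other partner, C1 carries both a fluorine and a formyl group, while its neighbour C6 is a plain methylene end. Bonds C4-C6 and C8-C1 form, C9-C3 rises to a double bond, and C4-C9, C3-C8 and C6-C1 drop to single bonds. The ring drawn in the product has six atoms. As drawn, from left to right, this step is a Diels-Alder reaction.

The forecaster reasoned that the aldehyde on C1 would lower the energy of the empty orbital and that the methyl group would raise the diene's orbital energy. The forecaster thought the fluorine would neither help nor hurt much through its electrons. It expected a barrier a bit below that of the parent reaction, with some cost for making a bond at a fully substituted C1. The forecaster reasoned that two pi bonds would become two sigma bonds. It expected a step that gives off energy, and it thought the new fluorinated quaternary centre would take some of that back.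

So how high is the climb? Unless something else is named, barriers are counted from the separated molecules and given in electronic energy, in the gas phase, at ωB97M-V/def2-TZVP//B3LYP-D3(BJ)/def2-SVP. On that footing the calculation arrives at a 16.9 kcal/mol barrier at ωB97M-V/def2-TZVP//B3LYP-D3(BJ)/def2-SVP in the gas phase, in electronic energy, above the separated molecules. The blind forecast of 17.5 kcal/mol for the barrier in electronic energy above the separated molecules at ωB97M-V/def2-TZVP//B3LYP-D3(BJ)/def2-SVP in the gas phase was 0.6 kcal/mol too high, which counts as a hit.

The two partners also form a complex, and that offers a second place to start counting. Counted from there, the saddle point stands at an 18.9 kcal/mol barrier at ωB97M-V/def2-TZVP//B3LYP-D3(BJ)/def2-SVP in the gas phase, in electronic energy, above the complex of the two partners. The method that made the geometries puts the distance between the two starting points plainly: counted from the complex of the two partners the barrier in electronic energy at B3LYP-D3(BJ)/def2-SVP in the gas phase is 3.8 kcal/mol higher than counted from the separated molecules. Keep basis-set superposition in mind: with a double-zeta basis, partners that sit close use each other's basis functions, so the complex and the saddle point both come out a few kcal/mol too low relative to the separated molecules.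

Now keep the structures as they are and change only the method. With the saddle point and the minima on both sides kept as optimised at B3LYP-D3(BJ)/def2-SVP, the barrier in electronic energy above the separated molecules in the gas phase comes to 8.5 kcal/mol at B3LYP-D3(BJ)/def2-SVP, 11.9 kcal/mol at M06-2X/6-31G(d), 15.5 kcal/mol at M06-2X/def2-TZVP, 6.8 kcal/mol at PBE0-D3(BJ)/def2-SVP and 16.9 kcal/mol at ωB97M-V/def2-TZVP. Measured from the method that made the geometries, in electronic energy in the gas phase, the change from B3LYP-D3(BJ)/def2-SVP to M06-2X/6-31G(d)//B3LYP-D3(BJ)/def2-SVP raises the barrier, counted from the separated molecules, by 3.4 kcal/mol. Likewise, in electronic energy in the gas phase, the change from B3LYP-D3(BJ)/def2-SVP to M06-2X/def2-TZVP//B3LYP-D3(BJ)/def2-SVP raises the barrier, counted from the separated molecules, by 7.0 kcal/mol. In the other direction, in electronic energy in the gas phase, the change from B3LYP-D3(BJ)/def2-SVP to PBE0-D3(BJ)/def2-SVP//B3LYP-D3(BJ)/def2-SVP lowers the barrier, counted from the separated molecules, by 1.7 kcal/mol.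

That leaves the far end of the path, the ring itself. The step has a reaction energy of -43.5 kcal/mol at ωB97M-V/def2-TZVP//B3LYP-D3(BJ)/def2-SVP in the gas phase, in electronic energy, between the minima at the two ends of the path. The step also shows a reaction energy of -39.8 kcal/mol at B3LYP-D3(BJ)/def2-SVP in the gas phase, in electronic energy, between the minima at the two ends of the path. The two sides show a reaction energy of -50.1 kcal/mol at ωB97M-V/def2-TZVP//B3LYP-D3(BJ)/def2-SVP in the gas phase, in electronic energy, between the separate, relaxed molecules of the two sides. The blind forecast of -35.0 kcal/mol for the reaction energy in electronic energy between the separate, relaxed molecules of the two sides at ωB97M-V/def2-TZVP//B3LYP-D3(BJ)/def2-SVP in the gas phase was 15.1 kcal/mol too high.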